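`COC(=O)[C:9](C)=[N+:2]=[N-:7].C1[CH:3]=[CH:1]1`

Two bonds have to be made in this step, C9-C3 and N7-C1, and none is broken outright. The reaction is `COC(=O)[C:9](C)=[N+:2]=[N-:7].C1[CH:3]=[CH:1]1>>COC(=O)[C@@:9]1(C)[N:2]=[N:7][C@@H:1]2C[C@H:3]12`. In the diazo ester `COC(=O)[C:9](C)=[N+:2]=[N-:7]`, C9 carries a methyl group and the ester group and is joined through N2 to the terminal N7. In `C1[CH:3]=[CH:1]1`, C3 and C1 are the two doubly bonded carbons of a three-membered ring. In the product `COC(=O)[C@@:9]1(C)[N:2]=[N:7][C@@H:1]2C[C@H:3]12`, C9-N2 drops to a single bond and C3-C1 drops to a single bond, and a new five-membered ring shares the C3-C1 edge with the three-membered one. At the saddle point the reacting atoms form a ring of five atoms, with the ester carbonyl group s-trans to the reacting C9-N2 double bond.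

How high is the barrier of this single saddle point, and how does the answer depend on which energy is quoted and which method supplies it? A convention comes first: what follows is electronic energy at ωB97M-V/def2-TZVP on geometries from B3LYP-D3(BJ)/def2-SVP in the gas phase wherever nothing else is named, with each barrier counted from the separated molecules. On that footing the calculation gives a barrier of 10.6 kcal/mol in electronic energy above the separated molecules at ωB97M-V/def2-TZVP//B3LYP-D3(BJ)/def2-SVP in the gas phase.

The kind of energy is varied next, on unchanged structures. With vibrational corrections, going from electronic energy to electronic energy with zero-point energy at B3LYP-D3(BJ)/def2-SVP in the gas phase raises the barrier, counted from the separated molecules, by 1.2 kcal/mol. For the thermal step, going from electronic energy to enthalpy at B3LYP-D3(BJ)/def2-SVP in the gas phase moves the barrier, counted from the separated molecules, by 0.5 kcal/mol, which counts as about the same. The next kind is another matter: going from electronic energy to free energy (harmonic, 1 atm) at B3LYP-D3(BJ)/def2-SVP in the gas phase raises the barrier, counted from the separated molecules, by 13.7 kcal/mol. Treating the low modes differently, going from electronic energy to free energy (low modes after Grimme, 1 atm) at B3LYP-D3(BJ)/def2-SVP in the gas phase raises the barrier, counted from the separated molecules, by 13.7 kcal/mol. A standard state names the concentration or pressure at which every species is taken to be present, and for dissolved species it is by convention unit molarity. With that state adopted, going from electronic energy to free energy (low modes after Grimme, 1 M) at B3LYP-D3(BJ)/def2-SVP in the gas phase raises the barrier, counted from the separated molecules, by 11.8 kcal/mol.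

The method is varied on the same geometries. Set side by side, the barrier in electronic energy above the separated molecules in the gas phase, always with the saddle point and the minima on both sides as optimised at B3LYP-D3(BJ)/def2-SVP, comes to 7.1 kcal/mol at B3LYP-D3(BJ)/def2-SVP, 14.0 kcal/mol at B3LYP/6-31G(d), 9.1 kcal/mol at M06-2X/6-31G(d), 10.0 kcal/mol at ωB97X-D/def2-SVP and 10.6 kcal/mol at ωB97M-V/def2-TZVP. Against the geometry's own method, going from B3LYP-D3(BJ)/def2-SVP to B3LYP/6-31G(d)//B3LYP-D3(BJ)/def2-SVP, in electronic energy in the gas phase, raises the barrier, counted from the separated molecules, by 7.0 kcal/mol. Likewise, going from B3LYP-D3(BJ)/def2-SVP to M06-2X/6-31G(d)//B3LYP-D3(BJ)/def2-SVP, in electronic energy in the gas phase, raises the barrier, counted from the separated molecules, by 2.0 kcal/mol, and going from B3LYP-D3(BJ)/def2-SVP to ωB97X-D/def2-SVP//B3LYP-D3(BJ)/def2-SVP, in electronic energy in the gas phase, raises the barrier, counted from the separated molecules, by 2.9 kcal/mol. What this case documents is a set of values for one saddle point, each tied to its own definition. Among them the calculation also has a barrier of 22.4 kcal/mol in free energy (low modes after Grimme, 1 M) above the separated molecules at ωB97M-V/def2-TZVP//B3LYP-D3(BJ)/def2-SVP in the gas phase.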